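What barrier does the calculation give for the step `[CH:5]#[N+:1][NH-:4].Fc1ccccc1C[C:8]#[CH:9]>>Fc1ccccc1C[c:8]1[cH:5][n:1][nH:4][cH:9]1` at each of two levels of theory, and what does its class say for a next step? In the first reactant, C5 bears one hydrogen and is triple-bonded to N1, which carries the formal positive charge; N4, on the other side of N1, bears one hydrogen and the formal negative charge. In the second reactant, the terminal alkyne carbon C9 bears one hydrogen, and C8 bears a methylene group leading to a benzene ring with fluorine ortho to that link. The step drawn here, read from left to right, is a 1,3-dipolar cycloaddition of a nitrile imine to an alkyne. Two bonds form: C5-C8 joins C5 to the substituted alkyne carbon, and N4-C9 joins N4 to the terminal alkyne carbon. C5-N1 and C8-C9, each triple as drawn, become bonds of the new ring. The product `Fc1ccccc1C[c:8]1[cH:5][n:1][nH:4][cH:9]1` is a pyrazole, with a new five-membered ring and the two formal charges gone: N1 bears no hydrogen, N4 bears its hydrogen and now C9, and C8 joins C5 and C9 and bears the methylene group.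

Barriers from the complex of the two partners, in electronic energy, in the gas phase, on geometries optimised at B3LYP-D3(BJ)/def2-SVP. This step's barrier is 10.9 kcal/mol at B3LYP-D3(BJ)/def2-SVP and 12.9 kcal/mol at ωB97M-V/def2-TZVP: it moves by +2.0 kcal/mol. In its class the 121 steps computed alike have a median move of +1.7 kcal/mol; eight of ten are found in the span from +0.7 kcal/mol to +2.5 kcal/mol: this step lies inside that span. The class's median added to the barrier at B3LYP-D3(BJ)/def2-SVP estimates the barrier at ωB97M-V/def2-TZVP for a next step computed alike, 1.0 kcal/mol being the allowance: eight of ten or more of the steps counted came within the allowance. With nothing added this step's barriers at B3LYP-D3(BJ)/def2-SVP and at ωB97M-V/def2-TZVP lie 2.0 kcal/mol apart; with the median added the sum reads 12.6 kcal/mol and misses by 0.3 kcal/mol: within the allowance. This step is itself among the 121 steps counted.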